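`C[Si](C)(C)[N:5]=[N+:1]=[N-:7].C/[CH:6]=[CH:3]\OC(F)(F)F`

Let us start with what we can draw. The azide `C[Si](C)(C)[N:5]=[N+:1]=[N-:7]` carries a trimethylsilyl group on N5. Its partner is an alkene with a methyl group on C6 and the varied group on C3. For the trifluoromethoxy member we write `C[Si](C)(C)[N:5]=[N+:1]=[N-:7].C/[CH:6]=[CH:3]\OC(F)(F)F>>C[Si](C)(C)[N:5]1[N:1]=[N:7][C@H:3](OC(F)(F)F)[C@@H:6]1C`, and for the formyl member we write `C[Si](C)(C)[N:5]=[N+:1]=[N-:7].C/[CH:6]=[CH:3]\C=O>>C[Si](C)(C)[N:5]1[N:1]=[N:7][C@@H:3](C=O)[C@H:6]1C`. Two bonds form, N5-C6 and N7-C3, and a ring of five atoms closes. The group we change sits directly on C3, an atom that takes on a new bond. C6 stands next to it and keeps its methyl group in both members.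

The forecaster reasoned that the azide would profit most from an alkene with a low empty orbital. It expected the formyl group to conjugate with the double bond and to draw density out of it, which would lower that orbital. It thought that the oxygen of the trifluoromethoxy group would hardly donate, and it reasoned that this group would withdraw by induction alone. That alkene should stay close to an unactivated one. It expected the formyl member to have the lower barrier, and it guessed a size for the gap.

Unless something else is named, an energy here is an electronic energy at ωB97M-V/def2-TZVP on geometries from B3LYP-D3(BJ)/def2-SVP in the gas phase and a barrier is counted from the complex of the two partners. On the order of the two barriers, the blind forecast that the formyl member would have the lower barrier holds: the barrier in electronic energy above the complex of the two partners at ωB97M-V/def2-TZVP//B3LYP-D3(BJ)/def2-SVP in the gas phase for the trifluoromethoxy member, 30.4 kcal/mol, is higher than that for the formyl member, 25.3 kcal/mol. As for the size of the difference, the blind forecast of 4.0 kcal/mol for the gap by which the formyl member would lie below the other, both barriers taken in electronic energy above the complex of the two partners at ωB97M-V/def2-TZVP//B3LYP-D3(BJ)/def2-SVP in the gas phase, came out 1.1 kcal/mol too small, which counts as a hit.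

With the trifluoromethoxy group on C3 in place of the formyl group, the barrier in electronic energy above the complex of the two partners at ωB97M-V/def2-TZVP//B3LYP-D3(BJ)/def2-SVP in the gas phase of the trifluoromethoxy member lies 5.1 kcal/mol above that of the formyl member. The formyl member shows a 22.8 kcal/mol barrier in electronic energy above the complex of the two partners at B3LYP-D3(BJ)/def2-SVP in the gas phase for the formyl member. The trifluoromethoxy member shows a 27.0 kcal/mol barrier in electronic energy above the complex of the two partners at B3LYP-D3(BJ)/def2-SVP in the gas phase for the trifluoromethoxy member.

Now to the two transition states, each with its ring of five reacting atoms. The bond orders are of Wiberg's kind, in the IAO basis and the charges are IAO charges, at B3LYP-D3(BJ)/def2-SVP. We begin at the atom that holds the group, C3. In the calculation, the charge on C3 at the transition state of the formyl member, -0.23 e, is more negative than that at the transition state of the trifluoromethoxy member, 0.01 e. N5 is the azide end that reaches for C6, and here the charge on N5 at the transition state of the formyl member, -0.41 e, is more positive than that at the transition state of the trifluoromethoxy member, -0.44 e.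

How evenly do N7-C3 and N5-C6 change? At the transition state of the trifluoromethoxy member, N7-C3 and N5-C6 are about equally far along, and the synchronicity at the transition state of the trifluoromethoxy member, 0.99, is larger than that at the transition state of the formyl member, 0.85. Beyond that, the two members are about the same in the mean share of their change in bond order that the two forming bonds have made and the charge on N7, all at the transition state. Where does the step end? For the closed rings, the reaction energy in electronic energy between the minima at the two ends of the path at ωB97M-V/def2-TZVP//B3LYP-D3(BJ)/def2-SVP in the gas phase for the formyl member, -15.3 kcal/mol, is higher than that for the trifluoromethoxy member, -19.2 kcal/mol.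

That leaves C6, the carbon with the methyl group. Here the charge on C6 at the transition state of the formyl member, -0.04 e, is more positive than that at the transition state of the trifluoromethoxy member, -0.10 e. How does the charge on C6 at the transition state go with the barrier in this pair?

In this pair the lower barrier in electronic energy above the complex of the two partners at ωB97M-V/def2-TZVP//B3LYP-D3(BJ)/def2-SVP in the gas phase goes with the less negative charge on C6 at the transition state.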